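Look at the two structures on the board and start with what sits around the reacting atoms. One partner, `[CH2:6]=[N+:7]1CCC(=O)[N-:8]1`, is a five-membered ring with two adjacent nitrogens and a carbonyl group. N7 carries the positive charge and a double bond out to the methylene carbon C6. N8 carries the negative charge and stands next to the carbonyl carbon. The other partner, `[CH2:2]=[C:5](C)S(C)(=O)=O`, has two different alkene carbons: C5 bears a methyl group and the methylsulfonyl group, and C2 is a terminal methylene.

Here is the reaction as drawn: `O=C1CC[N+:7](=[CH2:6])[N-:8]1.CS(=O)(=O)[C:5](C)=[CH2:2]>>CS(=O)(=O)[C@@:5]1(C)[CH2:6][N:7]2CCC(=O)[N:8]2[CH2:2]1`. As drawn, from left to right, this step is a 1,3-dipolar cycloaddition of an azomethine imine to an alkene.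

What must change? Ask which atom meets which, and the drawing tells you: C6 joins C5, and N8 joins C2. Two bonds form, one between two carbons and one between carbon and nitrogen. C6-N7 drops to a single bond, and C5-C2 drops to a single bond. In the drawn product, C5 still holds its methyl group and its methylsulfonyl group, and it is now bonded to both C6 and C2. N7 and N8 have lost their formal charges, and the two of them are shared by two rings. The transition state we follow is the exo one, with the methylsulfonyl group as the reference group.

All of that you can read from the drawing. The heights and the timing you cannot, so let us walk along the path. Throughout, energies are given in electronic energy at B3LYP-D3(BJ)/def2-SVP in the gas phase, unless something else is named, and a barrier is counted from the complex of the two partners. Also, the bond orders are of Wiberg's kind, in the IAO basis.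

Put your eye on the distances C6-C5 and N8-C2: once 51% of the stretch of the path in which the bonds change lies behind, the electronic energy at B3LYP-D3(BJ)/def2-SVP in the gas phase has come to 15.7 kcal/mol above the complex of the two partners; C6-C5 measures 2.29 Å (bond order 0.32), N8-C2 measures 2.08 Å (0.38).

Where does the transition state lie? The transition state lies at 54% of the stretch of the path in which the bonds change.

How high is that point? The calculation gives a barrier of 15.9 kcal/mol at B3LYP-D3(BJ)/def2-SVP in the gas phase, in electronic energy, above the complex of the two partners. Right beside it stands a barrier of 17.5 kcal/mol at ωB97M-V/def2-TZVP//B3LYP-D3(BJ)/def2-SVP in the gas phase, in electronic energy, above the complex of the two partners.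

Do the two new bonds change one after the other, or side by side? Along the path N8-C2 and C6-C5 change together. Along the path the bonds change in one stage.

Now look again at C6-C5 and N8-C2: once 100% of the stretch of the path in which the bonds change lies behind, the electronic energy at B3LYP-D3(BJ)/def2-SVP in the gas phase has come to 15.4 kcal/mol below the complex of the two partners; C6-C5 measures 1.62 Å (bond order 0.92), N8-C2 measures 1.52 Å (0.94).

The path goes on beyond the point at 100% of that stretch: the energy there is still 11.6 kcal/mol above the minimum at the product end of the path. The step has a -27.0 kcal/mol reaction energy at B3LYP-D3(BJ)/def2-SVP in the gas phase, in electronic energy, between the minima at the two ends of the path.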